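Two bonds form and one breaks in `C=[CH2:1].ON(O)[C:6](O)=[O:2]>>C=[CH:1][C:6](O)(N(O)O)[OH:2]`: C6-C1 forms, O2-H1 forms and C1-H1 breaks, while C6-O2 drops to a single bond. What is called its class here: steps of two public data sets, computed anew, whose bonds form, break and change in order between the same elements and in the same pattern as this one's. One reactant, `C=[CH2:1]`, is ethene, two methylene carbons joined by a double bond. One of these carbons is labelled C1, and it bears H1 and one further hydrogen. The other carbon carries no label, and none of its bonds is on the list of changes. The other reactant, `[O:2]=[C:6](O)N(O)O`, is a carbamic acid whose nitrogen bears two hydroxy groups. Its carbonyl carbon, C6, has three substituents as drawn: the doubly bonded oxygen O2, a hydroxy group and that nitrogen. Neither molecule carries a formal charge, and neither contains a ring. Of the atoms that take part, C1 and H1 come from ethene, while C6 and O2 are the two ends of the carbonyl group. The hydroxy group on C6 and the nitrogen with its two hydroxy groups stay in place on C6, and none of their bonds changes. H1 starts on carbon and ends on oxygen, at the far end of the carbonyl group from C1. At the saddle point the reacting atoms form a ring of four atoms: C1, H1, O2 and C6. The product is `C=[CH:1][C:6](O)([OH:2])N(O)O`, which is open-chain as drawn. Its new bonds are C6-C1 and O2-H1: C6 now bears a vinyl group and a second hydroxy group, made from O2 and the former H1, beside the hydroxy group and the nitrogen it already had. Barriers from the separated molecules, in electronic energy, in the gas phase, on geometries optimised at B3LYP-D3(BJ)/def2-SVP. The barrier of this step: 71.7 kcal/mol at M06-2X/def2-TZVP; 72.2 kcal/mol at ωB97M-V/def2-TZVP; the move, +0.5 kcal/mol. Of its class 89 steps are computed alike: for them that move has a median of +0.6 kcal/mol, and eight of ten lie between -0.9 kcal/mol and +1.2 kcal/mol: this step lies inside that span. What to allow for on a next step of this class computed alike: 1.5 kcal/mol around the barrier at M06-2X/def2-TZVP with the class's median added, as in eight of ten or more of these steps. For this step the sum is 72.3 kcal/mol and the barrier at ωB97M-V/def2-TZVP 72.2 kcal/mol: 0.1 kcal/mol apart, within the allowance; with nothing added the two barriers lie 0.5 kcal/mol apart; this step is one of the 89 steps counted.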